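`[CH3:4][OH:5].COc1ccc([C@@H](C)[CH:3]=[O:7])cc1`

Two bonds have to be made, H4-C3 and H5-O7, and two have to be broken, H4-C4 and O5-H5, in the reaction `[CH3:4][OH:5].COc1ccc([C@@H](C)[CH:3]=[O:7])cc1>>[CH2:4]=[O:5].COc1ccc([C@@H](C)[CH2:3][OH:7])cc1`. The step drawn here, read from left to right, is an uncatalysed transfer of two hydrogens from an alcohol to a carbonyl group. The alcohol is methanol, `[CH3:4][OH:5]`. Its carbon C4 bears three hydrogens, H4 among them, and its oxygen O5 bears H5. The carbonyl partner is the aldehyde `COc1ccc([C@@H](C)[CH:3]=[O:7])cc1`. Its carbon C3 is doubly bonded to O7 and carries one hydrogen of its own, while O7 bears no hydrogen. The third bond at C3 runs to a stereogenic carbon, which also bears a hydrogen, a methyl group and a benzene ring. That six-membered ring has a methoxy group at the position opposite the stereogenic carbon. All four species are drawn neutral, and the stereogenic carbon is drawn with the same arrangement on both sides of the arrow. The methyl group, the benzene ring and the methoxy group stay as they are. The hydrogen taken from carbon ends on carbon, and the hydrogen taken from oxygen ends on oxygen. H4-C4 breaks and O5-H5 breaks, and C4-O5 rises to a double bond, which gives formaldehyde, `[CH2:4]=[O:5]`, with two hydrogens on C4 and none on O5. On the other partner, H4-C3 forms, H5-O7 forms, and C3-O7 drops to a single bond. The product `COc1ccc([C@@H](C)[CH2:3][OH:7])cc1` is a primary alcohol in which C3 now bears two hydrogens and O7 bears the former H5. Gas phase, electronic energies, barriers from the separated molecules; the geometries come from B3LYP-D3(BJ)/def2-SVP. The barrier of this step: 26.4 kcal/mol at B3LYP/def2-SVP; 22.0 kcal/mol at B3LYP-D3(BJ)/def2-SVP; the move, -4.4 kcal/mol. The 38 steps of its class computed alike show -4.9 kcal/mol in the median for that change, eight of ten between -7.0 kcal/mol and -4.0 kcal/mol: this step lies inside that span. For a next step of this class computed alike: add the class's median to the barrier at B3LYP/def2-SVP and allow for 2.1 kcal/mol: so near the sum came to the barrier at B3LYP-D3(BJ)/def2-SVP in eight of ten or more of these steps. Held against this step: the sum, 21.5 kcal/mol, lies 0.5 kcal/mol from the barrier at B3LYP-D3(BJ)/def2-SVP, 22.0 kcal/mol: inside the allowance. B3LYP-D3(BJ)/def2-SVP puts this step's barrier too low: on the same geometries ωB97M-V/def2-TZVP gives 30.1 kcal/mol.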